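The forecaster thought of a dipolar cycloaddition at first sight of these two molecules. Let us put the atoms on the board. Partner A is `C/[N:9]=[N+:1](/C)[O-:8]`, which bears N1, O8 and N9, and partner B is `[CH2:2]=[CH:4]C(=O)OC`, which bears C2 and C4. In partner A, N9 carries a methyl group and a double bond to N1. N1 carries the other methyl group and the formal positive charge, and O8 on N1 carries the formal negative charge. In partner B, C2 is the terminal methylene carbon and C4 bears the ester group, with a double bond between the two. Now we join the ends. N9-C4 forms, O8-C2 forms, and a five-membered ring closes that holds C4, N9, N1, O8 and C2. N9-N1 drops to a single bond, and C4-C2 drops to a single bond.

Let us follow the forecaster through these atoms, slowly. The forecaster reasoned that partner B is an electron-poor alkene with the larger coefficient of its empty orbital on C2. It reasoned that O8 is the most electron-rich end of the dipole. The forecaster concluded that donation from O8 into C2 would be the main interaction. The oxygen-carbon bond should therefore be the shorter of the two forming bonds at the transition state. The forecaster argued that N9 is less nucleophilic and that it must reach the substituted carbon. The nitrogen-carbon bond should therefore be the longer one. The forecaster judged partner A a sluggish dipole because its filled orbital lies low. That should make for a slow addition, and the forecaster guessed a figure for the barrier on those grounds. The forecaster pictured a transition state that would be central along the path.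

We leave the forecast there and turn to the calculation, beginning with the shape of the path. The path runs in one stage. On the nitrogen side of the ring we write up an N9-C4 distance of 2.20 Å at the transition state. The forecast of 2.35 Å for N9-C4 is 0.15 Å longer than the calculated value and counts as a hit. On the oxygen side we write up an O8-C2 distance of 1.81 Å. The forecast of 2.05 Å for O8-C2 is 0.24 Å longer than the calculated value. Once the ring is closed, the calculation has an N9-C4 distance of 1.48 Å at the product end of the path and an O8-C2 distance of 1.43 Å.

Lengths are one ruler, and we want a second one. The bond orders are of Wiberg's kind, in the IAO basis and the charges are IAO charges, at B3LYP-D3(BJ)/def2-SVP. The two forming bonds carry a bond order of 0.38 for N9-C4 at the transition state and a bond order of 0.55 for O8-C2. The remaining bonds on our list stand at a bond order of 1.36 for N9-N1, a bond order of 1.34 for C4-C2 and a bond order of 1.14 for N1-O8. Next we ask how far each forming bond has travelled. N9-C4 has made 40% of its change in bond order, and O8-C2 has made 57% of its change in bond order. The two forming bonds have made 49% of their change in bond order on average. The calculation assigns a synchronicity of 0.82 at the transition state. The blind forecast that the transition state would be central holds: this is a central transition state.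

Now we can talk about energy, and we fix our conventions on the board before any figure goes up. Unless something else is named, an energy here is an electronic energy at ωB97M-V/def2-TZVP on geometries from B3LYP-D3(BJ)/def2-SVP in the gas phase, and a barrier is counted from the separated molecules. The transition state computed for this step is the exo one. Over the whole step, from one side of the arrow to the other, we have a reaction energy in electronic energy between the separate, relaxed molecules of the two sides at ωB97M-V/def2-TZVP//B3LYP-D3(BJ)/def2-SVP in the gas phase that comes to -14.5 kcal/mol.

What goes into the climb? We pull the transition state apart into its two distorted partners and look at each one alone. The 27.4 kcal/mol of electronic energy to distort partner A, the 14.1 kcal/mol of electronic energy to distort partner B and the electronic interaction energy of -21.6 kcal/mol between them add up to the barrier of 19.9 kcal/mol in electronic energy above the separated molecules at B3LYP-D3(BJ)/def2-SVP in the gas phase. Between the two partners, the electronic distortion energy of partner A at B3LYP-D3(BJ)/def2-SVP in the gas phase, 27.4 kcal/mol, is larger than that of partner B, 14.1 kcal/mol.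

Let us take up the surroundings next, one medium at a time. Going from the gas phase to a conductor-like polarizable continuum model of acetonitrile at B3LYP-D3(BJ)/def2-SVP, in electronic energy, raises the barrier, counted from the separated molecules, by 1.9 kcal/mol. Going from the gas phase to the SMD (solvation model based on density) continuum model of acetonitrile at B3LYP-D3(BJ)/def2-SVP, in electronic energy, moves the barrier, counted from the separated molecules, by 1.0 kcal/mol, which counts as about the same. We repeat the exercise of swapping the medium with the second pair of models. Going from the gas phase to a conductor-like polarizable continuum model of toluene at B3LYP-D3(BJ)/def2-SVP, in electronic energy, raises the barrier, counted from the separated molecules, by 1.1 kcal/mol. Going from the gas phase to the SMD (solvation model based on density) continuum model of toluene at B3LYP-D3(BJ)/def2-SVP, in electronic energy, moves the barrier, counted from the separated molecules, by 0.7 kcal/mol, which counts as about the same.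

That leaves the height of the climb itself, and we write it down across all our functionals and basis sets, one under the other. The barrier in electronic energy above the separated molecules in the gas phase, always with the saddle point and the minima on both sides as optimised at B3LYP-D3(BJ)/def2-SVP, comes to 19.9 kcal/mol at B3LYP-D3(BJ)/def2-SVP, 25.0 kcal/mol at B3LYP-D3(BJ)/def2-TZVP, 19.4 kcal/mol at M06-2X/6-31G(d), 18.9 kcal/mol at PBE0-D3(BJ)/def2-SVP and 25.0 kcal/mol at ωB97M-V/def2-TZVP. The blind forecast of 23.5 kcal/mol for the barrier in electronic energy above the separated molecules at ωB97M-V/def2-TZVP//B3LYP-D3(BJ)/def2-SVP in the gas phase lies 1.5 kcal/mol under the calculated value and counts as a hit.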